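Let us put the two partners on the board. One is `C[C:6](N)=[C:4](C)C`, where C6 carries an amino group and a methyl group and C4 carries two methyl groups, the two carbons joined by a double bond. The other is `C[C:8](N)=[O:7]`, where C8 carries a methyl group and an amino group and is doubly bonded to O7. The product is `C[C:8]1(N)[O:7][C:6](C)(N)[C:4]1(C)C`. We trace its ring atom by atom: C8, O7, C6, C4, and back to C8, a ring of four atoms with one oxygen in it.

What has to happen to get there? C8-C4 forms and O7-C6 forms. C6-C4 drops to a single bond, and C8-O7 drops to a single bond as well. Two molecules go in and one comes out, and the reacting atoms form a ring of four at the transition state.

Now we want a height for this, and we have nothing in hand for the case itself yet. What we do have is a collection of related reactions, and we say exactly what ties them to one another.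

The members of the class share this much: C8-C4 and O7-C6 form, and C6-C4 and C8-O7 change their bond order, from two reactant molecules, in the RGD1 data set, computed anew at B3LYP-D3(BJ)/def2-SVP. Nothing else is shared by rule. The numbers of the class are counted over 40 of the reactions of this class from the RGD1 data set that we have computed anew, each with a path of our own that joins its two ends.

Before we put an energy on the board, the convention: barriers are counted from the complex of the two partners; unless something else is named they are given in electronic energy, in the gas phase, at ωB97M-V/def2-TZVP//B3LYP-D3(BJ)/def2-SVP.

How good is such a card when it is asked about its own members? The test over these reactions returns a mean absolute error of 12.3 kcal/mol for the card's own estimate of the barrier in electronic energy (the median of the other members), each member left out in turn. We keep that number beside whatever we write next.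

Where does the class sit? Our anchor is a median barrier of the class of 58.0 kcal/mol in electronic energy above the complex of the two partners. The spread around it is marked at one end by a 10th-percentile barrier of the class of 35.1 kcal/mol. At the other end stands a 90th-percentile barrier of the class of 71.6 kcal/mol.

What does the card say for our pair of partners, and how does that compare with the calculation? Here the class card's estimate of 58.7 kcal/mol for the barrier in electronic energy above the complex of the two partners at ωB97M-V/def2-TZVP//B3LYP-D3(BJ)/def2-SVP in the gas phase, made without this reaction, came out 14.4 kcal/mol too high.

For the reaction itself, the path located between the two minima has a barrier of 44.3 kcal/mol in electronic energy above the complex of the two partners at ωB97M-V/def2-TZVP//B3LYP-D3(BJ)/def2-SVP in the gas phase. And where does the four-membered product end up relative to the complex? The same path yields a reaction energy of 9.1 kcal/mol in electronic energy between the minima at the two ends of the path at ωB97M-V/def2-TZVP//B3LYP-D3(BJ)/def2-SVP in the gas phase.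

Now the geometry of the saddle point. There are two new bonds, and we ask how far apart their atoms still are. For the carbon-carbon contact the collection spans a 10th-percentile C8-C4 length of 1.68 Å at the transition states of the class and a 90th-percentile C8-C4 length of 2.07 Å. For the oxygen-carbon contact it has a median O7-C6 length of 2.13 Å.

For our case, the class card's estimate of 1.85 Å for C8-C4 at the transition state, made without this reaction, came out 0.15 Å too long. Likewise, the class card's estimate of 2.12 Å for O7-C6 at the transition state, made without this reaction, came out 0.25 Å too short. The optimised saddle point itself has C8-C4 at 1.70 Å and O7-C6 at 2.37 Å at the transition state.

Which of the two new bonds has come further? One definition is needed for that: by bond order is meant the Wiberg bond order in the IAO basis, at B3LYP-D3(BJ)/def2-SVP. On that measure, C8-C4 is further along than O7-C6 at the transition state. And where along the path does all this happen? In the calculation, the saddle point is central.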